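Start at the reactant end of the path, with the two partners unjoined, and write the step down: `CC/[CH:8]=[N+:4](/C)[CH2-:1].COC[CH:3]=[CH2:5]>>CC[C@@H:8]1[N:4](C)[CH2:1][CH2:5][C@@H:3]1COC`. The step drawn here, read from left to right, is a 1,3-dipolar cycloaddition of an azomethine ylide to an alkene.

Take the left-hand partner first. N4 carries the positive charge and a methyl group, and it is double-bonded to C8, which bears an ethyl group. N4 is also bonded to C1, a methylene end with the negative charge. The second partner is a terminal alkene: C5 is its methylene end, and C3 bears the methoxymethyl group.

Reading across the arrow, C8-C3 forms and C1-C5 forms, so two new bonds join the partners. C8-N4 drops to a single bond and C3-C5 drops to a single bond. The drawn product is a five-membered ring made of N4, C1, C5, C3 and C8, with the methyl group on N4, the ethyl group on C8 and the methoxymethyl group on C3. The transition state of this path is the exo one, with the methoxymethyl group as the reference group.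

As a bench chemist I can draw all of that from the structures alone. The drawing gives me atoms and bonds; energies have to come from the calculation. Here the level is B3LYP-D3(BJ)/def2-SVP in the gas phase, energies are told in electronic energy and a barrier is measured from the complex of the two partners, save where something else is named. Bond orders are Wiberg bond orders in the IAO basis and charges are IAO charges.

Now the climb from the reactant end. Where does the transition state lie? The transition state lies at 33% of the stretch of the path in which the bonds change. How far have C8-C3 and C1-C5 come at that spot? Early or late is judged here by the bond orders: on average the two forming bonds have come 22% of their way at the transition state (early under 40%, late over 60%), which makes it early; the place on the way, in per cent of the stretch, is a second measure. How high is the climb for someone planning this step? The calculation puts it at a 2.5 kcal/mol barrier in electronic energy above the complex of the two partners at B3LYP-D3(BJ)/def2-SVP in the gas phase. Beside it stands a 4.4 kcal/mol barrier in electronic energy above the complex of the two partners at ωB97M-V/def2-TZVP//B3LYP-D3(BJ)/def2-SVP in the gas phase. Along the path the bonds change in one stage.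

The atoms to watch along the way are C8 and C3 on one side of the forming ring, and C1 and C5 on the other. The point at 51% of the stretch of the path in which the bonds change has an electronic energy at B3LYP-D3(BJ)/def2-SVP in the gas phase of 0.2 kcal/mol below the complex of the two partners, with 2.33 Å for C8-C3 (bond order 0.43), 2.24 Å for C1-C5 (0.49). Keep the same four carbons in view, C8, C3, C1 and C5. The point at 96% of that stretch has an energy of -41.5 kcal/mol, with 1.82 Å for C8-C3 (bond order 0.87), 1.65 Å for C1-C5 (0.95). From the point at 96% of that stretch the energy has 16.2 kcal/mol yet to fall to the minimum at the product end of the path. The step as a whole comes with a reaction energy that comes to -57.7 kcal/mol in electronic energy between the minima at the two ends of the path at B3LYP-D3(BJ)/def2-SVP in the gas phase.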